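What bonds change in `FC(F)(F)/[C:8](=[CH:1]\CCCC[CH:7]=[CH2:5])[CH:9]=[CH2:3]>>FC(F)(F)[C:8]1=[CH:9][CH2:3][CH2:5][C@H:7]2CCCC[C@@H:1]21`, and how high is the barrier to that change?

Two bonds have to be made: C1-C7 forms and C3-C5 forms. No bond breaks outright, yet three double bonds give up their second link: C1-C8 drops to a single bond, C9-C3 drops to a single bond and C7-C5 drops to a single bond. One bond goes the other way: C8-C9 rises to a double bond.

Now let us see where those atoms sit in the reactant. C8 bears the trifluoromethyl group. It is double-bonded to C1 and single-bonded to C9, and C9 is double-bonded to C3. So C1, C8, C9 and C3 make up a conjugated diene whose two ends are C1 and C3. C1 also carries a chain of four methylene groups, and that chain ends at C7, which is double-bonded to the methylene end C5. Both partners therefore stand in one molecule, and the bond changes listed above are those of a Diels-Alder reaction: the ends of the diene are joined to the two atoms of the other double bond, C1 to C7 and C3 to C5.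

Next, read the product. As drawn, it has two six-membered rings that share one bond. The ring with the trifluoromethyl group runs through C8, C9, C3, C5, C7 and C1. The other contains C1, C7 and the four methylene groups, and C1-C7 is the shared bond. The chain ties C1 to C7, so the new bond between them closes both rings at once. The transition state found for this step has the trans shape.

What does it cost to reach that saddle point?

Energies are electronic, at B3LYP-D3(BJ)/def2-SVP; the barrier is counted from the minimum at the reactant end of the path; each number in a solvent rests on single points at the gas-phase geometries and is set against the gas phase; 0.5 kcal/mol or less counts as about the same.

The calculation finds a barrier of 13.3 kcal/mol in the gas phase for this ring closure.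

C8 keeps its trifluoromethyl group throughout the step.

In the conductor-like model acetonitrile leaves the barrier unchanged to the tenth of a kcal/mol and toluene leaves it unchanged to the tenth of a kcal/mol: both count as about the same as in the gas phase.

In SMD acetonitrile lowers the barrier by 0.4 kcal/mol and toluene lowers it by 0.4 kcal/mol: both count as about the same as in the gas phase.

The conductor-like model and SMD lie within 0.5 kcal/mol of each other in the barrier, for each solvent.

The charges are IAO charges.

The labelled atoms are C1, C8, C9 and C3 of the diene and C7 and C5 of the other double bond, and at them C1-C7 forms, C3-C5 forms, C1-C8 drops to a single bond, C9-C3 drops to a single bond, C7-C5 drops to a single bond and C8-C9 rises to a double bond.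

The labelled atoms bear about as much charge, whatever its sign, at the transition state as at the reactant end of the path.

In every 100 steps computed alike whose labelled atoms bear about as much charge, signs aside, at the transition state, acetonitrile in the conductor-like model lowers the barrier in 47, raises it in 18 and leaves it about the same in 35: this step belongs to the 35 with about the same barrier; in SMD acetonitrile leaves this step's barrier about the same.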